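`[Cl:6][C:7][Cl:8].COC(OC)[C:5]#[C:2]C`

Which bonds must form and which must change at C7, C2 and C5 in `[Cl:6][C:7][Cl:8].COC(OC)[C:5]#[C:2]C>>COC(OC)[C:5]1=[C:2](C)[C@@:7]1([Cl:6])[Cl:8]`, how high is the barrier of this step, and what is to be allowed for on a next step of its class?

As drawn, from left to right, this step is an addition of a singlet carbene to an alkyne (a cyclopropene forms).

The bonds to be made are C7-C2 and C7-C5, and both start from the same atom, C7. That atom belongs to the carbene `[Cl:6][C:7][Cl:8]`, where it carries the chlorines Cl6 and Cl8 and nothing else: it has two bonds as drawn, and no atom of the molecule carries a formal charge. The other partner is the alkyne `C[C:2]#[C:5]C(OC)OC`. Its triple bond runs between C2 and C5, and neither of these carbons carries a hydrogen. C2 bears a methyl group. C5 bears an acetal carbon, which holds one hydrogen and two methoxy groups. The two ends of the triple bond therefore carry different groups, and C7 has to bond to each of them. No bond breaks in this step as drawn, and no atom leaves. The C2-C5 bond drops to a double bond. The acetal carbon and its two methoxy groups lie outside the reacting atoms, and their bonds are drawn alike on both sides of the arrow. New in the product `COC(OC)[C:5]1=[C:2](C)[C:7]1([Cl:6])[Cl:8]` is a three-membered ring of C2, C5 and C7, with the double bond between C2 and C5 inside it. C7 now bears four bonds, two to the ring carbons and two to its chlorines.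

Electronic energies in the gas phase, barriers from the complex of the two partners; both levels on geometries from B3LYP-D3(BJ)/def2-SVP. A complex of the two molecules lies 6.5 kcal/mol below them at M06-2X/def2-TZVP, and the saddle point 2.6 kcal/mol below them: counted from the separated molecules the barrier would be negative, so the barriers here count from the complex. At M06-2X/def2-TZVP this step's barrier is 3.9 kcal/mol, at ωB97M-V/def2-TZVP 4.5 kcal/mol: a move by +0.6 kcal/mol. Over 111 steps of the class, computed alike, that change has a median of +0.9 kcal/mol; its middle eight tenths run from +0.4 kcal/mol to +1.6 kcal/mol: this step lies inside that span. The barrier at M06-2X/def2-TZVP with the class's median added came within 0.7 kcal/mol of the barrier at ωB97M-V/def2-TZVP in eight of ten or more of these steps: allow for as much on a next step of the class. On this step itself 3.9 kcal/mol with the median added gives 4.8 kcal/mol, 0.3 kcal/mol from the 4.5 kcal/mol at ωB97M-V/def2-TZVP: within that allowance; taken as it is, the barrier at M06-2X/def2-TZVP misses that at ωB97M-V/def2-TZVP by 0.6 kcal/mol; this step is itself among the 111 steps counted.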